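`N#CC[N:7]=[N+:5]=[N-:9].C[C:6]#[C:4]Cc1ccccc1`

Look first at what stays put in both reactions: the azide `N#CCN=[N+]=[N-]`, the methyl group on C6 of the alkyne, and the bonds that have to be made. Here is the benzyl reaction as drawn: `N#CC[N:7]=[N+:5]=[N-:9].C[C:6]#[C:4]Cc1ccccc1>>C[c:6]1[n:7](CC#N)[n:5][n:9][c:4]1Cc1ccccc1`. You can read off it that two bonds form, N7-C6 and N9-C4, and that they close a ring.

So what changes? One group, the one on C4. The benzyl member brings the alkyne `C[C:6]#[C:4]Cc1ccccc1`, where a methylene carbon joins the phenyl ring to C4. The oxazol-2-yl member brings `C[C:6]#[C:4]c1ncco1`, where C4 carries a ring carbon of the oxazole directly. C4 gains a bond in the reaction, so the change sits right on a reacting atom.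

That leaves you two questions. What does this change do to the barrier? And what does it do at the transition state: does the change show only in the bond at C4, or in N7-C6 on the neighbouring carbon as well?

Take the barrier. What follows is electronic energy at ωB97M-V/def2-TZVP on geometries from B3LYP-D3(BJ)/def2-SVP in the gas phase, with each barrier counted from the complex of the two partners, wherever nothing else is named. For this pair of alkynes, from the benzyl member to the oxazol-2-yl member the barrier in electronic energy above the complex of the two partners at ωB97M-V/def2-TZVP//B3LYP-D3(BJ)/def2-SVP in the gas phase goes up by 2.3 kcal/mol, from 23.2 kcal/mol to 25.5 kcal/mol.

Now open up each transition state. Which bond do you ask about to begin with? The one at the carbon that carries the group: N9-C4 at the transition state of the benzyl member, 2.15 Å, is shorter than that bond at the transition state of the oxazol-2-yl member, 2.22 Å. Then turn to the other carbon, where N7-C6 at the transition state of the oxazol-2-yl member, 2.23 Å, is shorter than that bond at the transition state of the benzyl member, 2.29 Å. How do the two distances stand within each member? N7-C6 at the transition state of the benzyl member, 2.29 Å, is longer than N9-C4, 2.15 Å, while N7-C6 at the transition state of the oxazol-2-yl member, 2.23 Å, and N9-C4, 2.22 Å, are about the same.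

Distances are one measure, and bond orders are another. By bond order is meant the Wiberg bond order in the IAO basis, at B3LYP-D3(BJ)/def2-SVP. How far has each forming bond come? At the transition state of the benzyl member, N9-C4 and N7-C6 are about equally far along, and N9-C4 and N7-C6 are about equally far along at the transition state of the oxazol-2-yl member. What about the mean share of the change? The mean share of their change in bond order that the two forming bonds have made at the transition state of the benzyl member, 20%, and that at the transition state of the oxazol-2-yl member, 20%, are about the same. How evenly do the two bonds change? The synchronicity at the transition state of the benzyl member, 0.90, is smaller than that at the transition state of the oxazol-2-yl member, 0.97. And where on the path do you find these saddle points? The transition state is early in both members.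

Where does each reaction end? The reaction energy in electronic energy between the minima at the two ends of the path at ωB97M-V/def2-TZVP//B3LYP-D3(BJ)/def2-SVP in the gas phase for the benzyl member, -71.2 kcal/mol, and that for the oxazol-2-yl member, -70.7 kcal/mol, are about the same.

Now put the two questions side by side: does the N7-C6 distance at the transition state go along with the barrier here?

In this pair the lower barrier in electronic energy above the complex of the two partners at ωB97M-V/def2-TZVP//B3LYP-D3(BJ)/def2-SVP in the gas phase goes with the longer N7-C6 distance at the transition state.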